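How high is the barrier of this one step? I write it down before anything else: `O=C(Nc1ccc(cc1Cl)Cc1c[c:1]c(c(c1)Cl)N(C[CH:9]=[CH2:8])C(=O)CN1CCCC1)CN1CCCC1>>c1cc(c(cc1Cc1c[c:1]2[CH2:8][CH:9]CN(c2c(Cl)c1)C(=O)CN1CCCC1)Cl)NC(=O)CN1CCCC1`. What happens here is a closure of a six-membered ring by an aryl radical on an allyl group.

I read the left side now. C1 is an aromatic carbon with an open valence. Its ring neighbour carries the nitrogen. The next ring carbon along carries a chlorine. The nitrogen bears an acyl group and the allyl group. In that allyl group, C8 is the terminal methylene and C9 is the inner carbon of the double bond.

Now the bonds. C8-C1 forms. C8-C9 drops to a single bond. As drawn, nothing breaks. On the right side, C9 carries the open valence.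

Two questions come next. How far apart are C8 and C1 in the transition state? How much has the double bond stretched there? I take them in that order.

The transition state has C8-C1 of length 2.32 Å in the transition state and C8-C9 at 1.35 Å at the saddle point. For comparison, the reactant has a C8-C9 distance of 1.32 Å in the path's first minimum. The product has C8-C1 at 1.51 Å at the path's end and C8-C9 at 1.49 Å in the path's last minimum.

That settles the geometry, so I turn to the energy. I fix the terms first: the scale is gas-phase electronic energy, from the minimum at the start of the path. A neural network potential named OrbMol v2 gave both geometries and energies.

So how high is it? For this step I get a 5.3 kcal/mol barrier. And where does the step finish? I write down a reaction energy of -38.4 kcal/mol from start to end of the path. The barrier rests on one starting conformer. The potential was built to copy ωB97M-V in def2-TZVPD.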